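`COC(OC)[CH2:7][OH:8].CC(C)[CH:9]=[O:1]`

Note to self: start with what sits at the reacting atoms as drawn. The alcohol carbon C7 carries the hydroxyl oxygen O8, two hydrogens and one neighbouring carbon, and that neighbour bears two methoxy groups. The carbonyl carbon C9 carries O1, one hydrogen and an isopropyl group. The reaction as drawn: `COC(OC)[CH2:7][OH:8].CC(C)[CH:9]=[O:1]>>COC(OC)[CH:7]=[O:8].CC(C)[CH2:9][OH:1]`. As drawn, from left to right, this step is an uncatalysed transfer of two hydrogens from an alcohol to a carbonyl group.

The alcohol is `COC(CO)OC`: a backbone of two carbons, hydroxyl at one end, the two methoxy groups on the other. The carbonyl partner is `CC(C)C=O`, an aldehyde with four carbons. Neither molecule has a formal charge, and neither has a ring.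

The two hydrogens to watch both start on the alcohol: H8 on O8 and H7 on C7. C7 also has a second hydrogen, which stays put. On the aldehyde, O1 bears no hydrogen as drawn, and C9 bears just its one aldehyde hydrogen, which also stays.

Now the bonds, one hydrogen at a time. O8-H8 breaks and H8-O1 forms. H7-C7 breaks and H7-C9 forms. So two bonds break and two form, all of them to hydrogen. Between the heavy atoms, C7-O8 rises to a double bond and C9-O1 drops to a single bond. No carbon-carbon bond changes, and the methoxy groups and the isopropyl group stay untouched.

What is new in the products: `COC([CH:7]=[O:8])OC` has an aldehyde group at C7, which now bears one hydrogen, and `CC(C)[CH2:9][OH:1]` has a hydroxyl group, with the former H8 on O1 and two hydrogens on C9.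

B3LYP-D3(BJ)/def2-SVP for energies, geometries and harmonic frequencies alike, ideal gases at 298.15 K and 1 atm each; in this class two molecules meet at the saddle point, and barriers count from the separated molecules. A Gibbs free energy of activation adds to the electronic barrier the changes in zero-point energy, thermal enthalpy and, times minus the temperature, entropy. In electronic energy 20.6 kcal/mol, in free energy 30.1 kcal/mol: this reaction's correction comes to +9.5 kcal/mol. Two molecules become one unit at the saddle point, so free motion turns into vibration: the entropy term alone comes to +13.0 kcal/mol. Four in five of 91 counted reactions of the class show a correction from +8.9 kcal/mol to +10.4 kcal/mol, median +9.7 kcal/mol; here it lies inside that range. What to try on a further reaction of the class: add 9.7 kcal/mol, allow a margin of 0.8 kcal/mol; at least four cases in five stayed inside that. For this reaction the sum is 30.3 kcal/mol, the computed barrier 30.1 kcal/mol: a gap of 0.2 kcal/mol, inside the margin.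

How often such an estimate holds was counted on some computed cases of the class; for further cases it may hold less often.

B3LYP-D3(BJ)/def2-SVP puts this step's electronic barrier too low: on the same geometries ωB97M-V/def2-TZVP gives 29.1 kcal/mol.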